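`C1[CH:3]=[CH:5][CH:9]=[CH:4]1.CO/[CH:8]=[CH:6]/C=O>>CO[C@@H:8]1[C@@H:3]2C[C@@H:4]([CH:9]=[CH:5]2)[C@H:6]1C=O`

`C1[CH:3]=[CH:5][CH:9]=[CH:4]1.CC/[CH:8]=[CH:6]/C=O>>CC[C@@H:8]1[C@@H:3]2C[C@@H:4]([CH:9]=[CH:5]2)[C@H:6]1C=O`

The two reactions drawn here belong to one class: read from left to right, each is a Diels-Alder reaction.

Both the methoxy member and the ethyl member start from the same diene, cyclopentadiene: a five-membered ring with one methylene carbon and the double bonds C3-C5 and C9-C4, linked through C5 and C9. Both dienophiles are aldehydes with the formyl group on C6, and C6 is double-bonded to C8. In both reactions, two bonds form, C3-C8 and C4-C6, and no bond breaks outright. C8-C6 drops to a single bond, as do C3-C5 and C9-C4, and C5-C9 rises to a double bond. The one group that changes sits on C8, directly on a reacting atom: the methoxy member has a methoxy group there, attached through its oxygen, and the ethyl member has an ethyl group, attached through carbon. As drawn, this group stands trans to the formyl group across the alkene. Each product is bicyclic: a six-membered ring of C3, C5, C9, C4, C6 and C8, bridged across C3 and C4 by the methylene carbon. The formyl group stays on C6 and the varied group stays on C8.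

The two barriers have the same kind of zero: the separated molecules; each structure is the one optimised in the gas phase, with the solvent model added by a single-point calculation; no lower barrier is named where the two lie within 1.0 kcal/mol; the barriers are given in electronic energy, all of them at B3LYP-D3(BJ)/def2-SVP.

In the gas phase, the methoxy member has a barrier of 13.8 kcal/mol and the ethyl member one of 9.7 kcal/mol; the gap is 4.1 kcal/mol, and the lower barrier is the ethyl member's.

In a conductor-like polarizable continuum model of acetonitrile the barrier is 15.4 kcal/mol for the methoxy member and 10.3 kcal/mol for the ethyl member; the ethyl member's is the lower by 5.1 kcal/mol.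

Set against the gas phase, the conductor-like model of acetonitrile moves the methoxy member's barrier by +1.6 kcal/mol and the ethyl member's by +0.6 kcal/mol: the gap (the ethyl member's barrier less the methoxy member's) goes from -4.1 kcal/mol to -5.1 kcal/mol and so moves by 1.0 kcal/mol.

With 3,459 pairs of 3,704 reactions of this class counted, the median size of a barrier's move is 0.8 kcal/mol, that of a gap's move 0.4 kcal/mol; 1.0 kcal/mol or less is the move of eight gaps in ten; of the 2,014 pairs whose gap is called in the gas phase, the order in the conductor-like model of acetonitrile is the same in 1,714, the reverse in 3 and too close to call in 297; the count takes in this pair too.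

Where a further pair of the class comes in, what the gap is in the gas phase serves as the estimate in the conductor-like model of acetonitrile, and eight of ten stay within 1.0 kcal/mol of that; a single barrier is another matter: its median move, 0.8 kcal/mol, is at least twice the gap's, 0.4 kcal/mol; these numbers are on the change of medium alone, not on how true the continuum model is.

The gap of this pair moves by 1.0 kcal/mol, which lies within the 1.0 kcal/mol that covers eight cases of ten; and the order stands: the lower barrier is the ethyl member's in the gas phase and in the conductor-like model of acetonitrile.

How often such an estimate holds was counted on some computed cases of the class; for further cases it may hold less often.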